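`C/[CH:6]=[CH:7]/[CH:4]=[CH2:1].O=C1C=C(F)C(=O)[CH:2]=[CH:5]1`

Take the two dienes as drawn: `[CH2:1]=[CH:4]/[CH:7]=[CH:6]/C` has a methyl group on C6, and `[CH2:1]=[CH:4]/[CH:7]=[CH:6]/Br` has a bromine on that same carbon. What else differs between the two reactions? Only that group: both dienes add across C2 and C5 of the quinone `O=C1[CH:5]=[CH:2]C(=O)C(F)=C1`. Two bonds form, C1-C5 and C6-C2, and the reacting atoms make a ring of six atoms, endo in both members. You can see that the group stands directly on an atom that forms a new bond.

What should this change do to the barrier? The forecaster reasoned that the step would be controlled by how easily the diene gives electron density to the quinone. It expected the methyl group to donate and make the diene a better partner. The forecaster thought that a bromine would be close to neutral or slightly deactivating. It concluded that the methyl donation should dominate. The forecaster expected the methyl member to have the lower barrier, and it also guessed how wide the gap would be.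

Energies are given in electronic energy at ωB97M-V/def2-TZVP//B3LYP-D3(BJ)/def2-SVP in the gas phase, unless something else is named, and a barrier is counted from the separated molecules. The blind forecast that the methyl member would have the lower barrier holds: the barrier in electronic energy above the separated molecules at ωB97M-V/def2-TZVP//B3LYP-D3(BJ)/def2-SVP in the gas phase for the bromo member, 13.7 kcal/mol, is higher than that for the methyl member, 10.8 kcal/mol. On the width of the gap, the blind forecast of 2.0 kcal/mol for the gap by which the methyl member would lie below the other, both barriers taken in electronic energy above the separated molecules at ωB97M-V/def2-TZVP//B3LYP-D3(BJ)/def2-SVP in the gas phase, came out 0.9 kcal/mol too small, which counts as a hit. Going from the methyl group to the bromine on C6, the barrier in electronic energy above the separated molecules at ωB97M-V/def2-TZVP//B3LYP-D3(BJ)/def2-SVP in the gas phase of the bromo member lies 2.9 kcal/mol above that of the methyl member.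

Now turn to the transition states, and ask first about the bond made at the carbon that carries the group. The bond orders are of Wiberg's kind, in the IAO basis, at B3LYP-D3(BJ)/def2-SVP. How does C6-C2 stand beside C1-C5? C1-C5 is further along than C6-C2 at the transition state of the methyl member, and at the transition state of the bromo member, C6-C2 is less advanced than C1-C5. Set the two members side by side and you find that the two members are about the same in the mean share of their change in bond order that the two forming bonds have made, the share of its change in bond order that C1-C5 has made and the share of its change in bond order that C6-C2 has made, all at the transition state.

How evenly do the two new bonds develop? Here the synchronicity at the transition state of the bromo member, 0.75, is larger than that at the transition state of the methyl member, 0.64. And where on the path do you stand at these saddle points? The transition state is early in both members.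

Where does the step end? For the two products, the reaction energy in electronic energy between the separate, relaxed molecules of the two sides at ωB97M-V/def2-TZVP//B3LYP-D3(BJ)/def2-SVP in the gas phase for the bromo member, -44.4 kcal/mol, is lower than that for the methyl member, -42.3 kcal/mol.

Last, look at the barriers from the method that supplied the geometries: the barrier in electronic energy above the separated molecules at B3LYP-D3(BJ)/def2-SVP in the gas phase for the methyl member, 3.2 kcal/mol, is lower than that for the bromo member, 6.4 kcal/mol.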